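Start at the reactant end of the path, before any bond has started to change. The reaction as drawn is `C1C[C:5](=[O+:9][BH3-:4])CCO1>>C1C[CH:5]([O:9][BH2:4])CCO1`; its two ends, without labels, are `[BH3-][O+]=C1CCOCC1` and `BOC1CCOCC1`. As drawn, from left to right, this step is a hydride shift from boron to carbon in the Lewis adduct of a borane and a carbonyl compound.

The reactant holds a six-membered ring made of one ether oxygen, four methylene groups and one carbonyl carbon. That carbon is C5. It bears no hydrogen: its neighbours are O9, through a double bond, and two ring methylene groups. Each of these methylene groups is joined to a further methylene, and those two meet at the ring oxygen, which lies three bonds from C5 along either arm of the ring. The ring carries no other substituent. O9 is bonded to C5 and to B4, and it bears the formal positive charge of the adduct. B4 bears the formal negative charge and has four bonds: one to O9 and three to hydrogen, H4 among them. B4 and C5 are thus both neighbours of O9.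

One bond forms and one breaks. H4-C5 forms at the carbonyl carbon and B4-H4 breaks at boron, so a single hydrogen passes from one neighbour of O9 to the other. C5-O9 drops to a single bond. B4-O9 is drawn single at both ends of the reaction, and the drawings assign it no change. The two unnamed hydrogens on B4 stay on boron.

In the product, C5 has four single bonds: to the former H4, to O9 and to the two ring methylene groups. O9 has two single bonds, to C5 and to B4, and B4 has three bonds, to O9 and to two hydrogens. The product is neutral as drawn, with neither formal charge of the reactant left. The ring, with its ether oxygen and four methylene groups, is drawn alike at both ends. The drawings fix connectivity and formal charge, and they say nothing on distances along the path. Beyond the ring, C5 carries no alkyl or aryl group, and B4 carries none beyond its hydrogens.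

At B3LYP-D3(BJ)/def2-SVP in the gas phase: electronic energies, counted from the minimum at the reactant end of the path; a bond's progress is the share made of its change in Wiberg bond order between the path's two ends. The step has a barrier of 19.2 kcal/mol and a reaction energy of -28.3 kcal/mol. The saddle point has H4-C5 at 2.08 Å (bond order 0.06) and B4-H4 at 1.24 Å (bond order 0.88). There the two forming and breaking bonds have come 7% of their way on the mean; in its class, 180 steps computed alike, the median is 11% and eight of ten lie between 4% and 14%: this step lies inside that span. Halved at the median of their reaction energies, -37.6 kcal/mol, these steps show a median of 12% at the saddle points of the more downhill half and of 9% in the other half: 3 points apart, the more downhill half the further along, but step by step the tie is weak (a correlation of -0.23 between reaction energy and progress; short of -0.50): in this class the two halves do not part clearly; this step is of the less downhill half. Its class beside two others computed alike, in the order of their median reaction energies; each gives that median and the median of how far the bonds have come at the saddle points: this step's own class, 180 steps: -37.6 kcal/mol, 11%; 157 steps of the kind a Diels-Alder reaction of a 2-pyrone with an alkyne: -31.9 kcal/mol, 33%; 36 steps of the kind a [2+2] cycloreversion of a beta-lactam to an alkene and an isocyanate: +13.8 kcal/mol, 66%. In this step's class the bonds have come within 7 points of the class's median in eight of ten or more of the steps: so much to allow for on a next step of the class.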